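Read this step with me from its structures: `[CH3:3][OH:9].Cc1cccc(/[CH:8]=[N:7]/C)c1>>[CH2:3]=[O:9].Cc1cccc([CH2:8][NH:7]C)c1`. The step drawn here, read from left to right, is an uncatalysed transfer of two hydrogens from an alcohol to an imine. Which bonds have to be made and broken? H3-C8 and H9-N7 form; H3-C3 and O9-H9 break. Two further bonds change their order: C3-O9 rises to a double bond, and C8-N7 drops to a single bond.

What are the two molecules? On the left of the arrow you have methanol, `[CH3:3][OH:9]`. C3 is its carbon, carrying H3 and two further hydrogens, and O9 is its oxygen, carrying H9. Beside it stands an imine, `C/[N:7]=[CH:8]/c1cccc(C)c1`. Where is its double bond? Between C8 and N7. C8 bears one hydrogen and a benzene ring; N7 bears a methyl group and no hydrogen. You see the ring on C8 and the methyl group on N7 drawn on opposite sides of that double bond. The benzene ring carries a second methyl group, meta to the ring carbon joined to C8, and neither the ring nor this methyl group has a bond among those that change.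

Where does each hydrogen go? H3 passes from C3 to C8, carbon to carbon, and H9 passes from O9 to N7, oxygen to nitrogen.

And what do you have on the right? Formaldehyde, `[CH2:3]=[O:9]`, with O9 now bearing no hydrogen and C3 bearing its two remaining ones. Beside it stands a secondary amine, `C[NH:7][CH2:8]c1cccc(C)c1`, in which C8 bears two hydrogens and N7 bears the former H9 beside its methyl group.

Both barriers are electronic energies in the gas phase, counted from the separated molecules, on geometries from B3LYP-D3(BJ)/def2-SVP. -0.3 kcal/mol: by so much this step's barrier moves from M06-2X/def2-TZVP, 31.4 kcal/mol, to ωB97M-V/def2-TZVP, 31.1 kcal/mol. Of its class 76 steps are computed alike: for them that move has a median of -0.2 kcal/mol, and eight of ten lie between -0.6 kcal/mol and +0.1 kcal/mol: this step lies inside that span. The class's median move, -0.2 kcal/mol, is small: what counts on a next step of this class computed alike is the allowance: the barrier at M06-2X/def2-TZVP with the median added came within 0.4 kcal/mol of the barrier at ωB97M-V/def2-TZVP in eight of ten or more of these steps. For this step too the sum came within the allowance: 31.2 kcal/mol, 0.1 kcal/mol from its barrier at ωB97M-V/def2-TZVP; with nothing added the two barriers lie 0.3 kcal/mol apart; this step is itself among the 76 steps counted.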